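Three bonds are at stake in `CC(=O)OC[C:9]1([C:5](=[O:2])[N-:6][Cl:7])CC1>>CC(=O)OC[C:9]1([N:6]=[C:5]=[O:2])CC1.[Cl-:7]`: C9-N6 has to form, and C9-C5 and N6-Cl7 have to break. Take the left side. The drawn molecule `CC(=O)OC[C:9]1([C:5](=[O:2])[N-:6][Cl:7])CC1` carries a three-membered carbon ring. One ring carbon, C9, holds the side chain with the ester group, and it also holds the carbonyl carbon C5. C5 is double-bonded to O2 and single-bonded to N6, and N6 carries the formal negative charge and Cl7. On the right side we have `CC(=O)OC[C:9]1([N:6]=[C:5]=[O:2])CC1` and the free ion `[Cl-]`. There N6 is bonded to C9, and C5 stands between N6 and O2. C5-N6 rises to a double bond. As drawn, from left to right, this step is a Hofmann rearrangement of an N-haloamide anion to an isocyanate and a halide ion.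

So at C9 a bond to carbon gives way to a bond to nitrogen, and at N6 the chlorine departs as an ion. Two conventions go on the board. For the energies, unless something else is named, an energy here is an electronic energy at B3LYP-D3(BJ)/ma-def2-SVP (with p functions on hydrogen) in a conductor-like polarizable continuum model of water and a barrier is counted from the minimum at the reactant end of the path; the geometries were optimised in that medium too. For the bonds, charges are IAO charges and bond orders are Wiberg bond orders in the IAO basis.

Let us walk the path from the reactant end, with our eyes on N6-Cl7 and on the two bonds at C9, which are C9-N6 and C9-C5. 24% into the stretch of the path in which the bonds change, the electronic energy at B3LYP-D3(BJ)/ma-def2-SVP (with p functions on hydrogen) in a conductor-like polarizable continuum model of water stands at 12.1 kcal/mol above the minimum at the reactant end of the path; C9-N6 is 2.14 Å long (bond order 0.15), C9-C5 is 1.60 Å long (0.76), N6-Cl7 is 2.28 Å long (0.55).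

Where does the transition state lie? The transition state lies at 35% of the stretch of the path in which the bonds change. How far have the three bonds come, on average, at that saddle point? At the transition state the three forming and breaking bonds stand, on average, at 42% of their change in bond order; under 40% counts as early and over 60% as late, so it is central; the per cent of the stretch measures something else, the place on the way. And how does N6-Cl7 stand against C9-N6 and C9-C5 there? N6-Cl7 is further along than C9-N6 at the transition state, and at the transition state, C9-C5 is less advanced than N6-Cl7.

How high is this saddle point? The climb comes out as a barrier that comes to 14.3 kcal/mol above the minimum at the reactant end of the path, in electronic energy at B3LYP-D3(BJ)/ma-def2-SVP (with p functions on hydrogen) in a conductor-like polarizable continuum model of water. Beside that figure stands a barrier that comes to 21.1 kcal/mol above the minimum at the reactant end of the path, in electronic energy at ωB97M-V/def2-TZVP//B3LYP-D3(BJ)/ma-def2-SVP (with p functions on hydrogen) in a conductor-like polarizable continuum model of water.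

The path has a single stage. Within it, do the three bonds change together or one after the other? Along the path N6-Cl7 changes before C9-C5, and along the path C9-C5 and C9-N6 change together. Where along the stretch does each of the three reach its halfway mark? N6-Cl7 is half changed at 28% of the stretch of the path in which the bonds change, C9-C5 is half changed at 47% of that stretch, and C9-N6 is half changed at 50% of that stretch.

Now we look once more at N6-Cl7, then at C9-N6 and C9-C5, on the far side of the saddle point. 51% into the stretch of the path in which the bonds change, the electronic energy at B3LYP-D3(BJ)/ma-def2-SVP (with p functions on hydrogen) in a conductor-like polarizable continuum model of water stands at 8.7 kcal/mol above the minimum at the reactant end of the path; C9-N6 is 1.84 Å long (bond order 0.51), C9-C5 is 1.77 Å long (0.41), N6-Cl7 is 2.63 Å long (0.08). The path goes on beyond the point at 51% of that stretch: the energy there is still 55.4 kcal/mol above the minimum at the product end of the path. The step carries a reaction energy of -46.7 kcal/mol between the minima at the two ends of the path, in electronic energy at B3LYP-D3(BJ)/ma-def2-SVP (with p functions on hydrogen) in a conductor-like polarizable continuum model of water. On the same geometries the more reliable ωB97M-V/def2-TZVP gives this step a reaction energy of -39.4 kcal/mol.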